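Let us put on the board what the forecaster could see: the two structures, the bonds that change, the level and the medium. It saw no number from the calculation. We write the step as drawn: `Cl/[CH:6]=[CH:4]/[CH:3]=[CH2:7].C[C:2](C=O)=[CH2:5]>>C[C@@:2]1(C=O)[C@H:6](Cl)[CH:4]=[CH:3][CH2:7][CH2:5]1`. As drawn, from left to right, this step is a Diels-Alder reaction. Partner A is `[CH2:7]=[CH:3]/[CH:4]=[CH:6]/Cl`, which bears C3, C4, C6 and C7, and partner B is `[CH2:5]=[C:2](C)C=O`, which bears C2 and C5.

Now we read the drawing slowly. C6 carries the chlorine and C7 is the open methylene end of partner A. On partner B, C2 carries the methyl group and the formyl group, and C5 is the methylene end. Two bonds form, C7-C5 and C6-C2, and a six-membered ring closes. In the product C3-C4 rises to a double bond, while C7-C3, C4-C6 and C5-C2 each drop to a single bond. We follow the endo, s-cis transition state, with the formyl group as the reference group.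

From here we walk with the forecaster. The forecaster reasoned that the aldehyde group should withdraw electron density and lower the barrier. It expected the methyl group and the chlorine, a weak donor, to keep the barrier from falling further. The forecaster expected the two forming bonds to be unequal. It reasoned that C6-C2 should remain the longer one because it joins the two most substituted carbons. It expected C7-C5 to be more advanced because it links the two unsubstituted ends. The forecaster concluded that both bonds would still be beyond their final lengths and that the transition state would be early.

We turn to the calculation and begin with the energies. Let us fix how we read them: unless the sentence names something else, read every energy as electronic energy at ωB97M-V/def2-TZVP on geometries from B3LYP-D3(BJ)/def2-SVP in the gas phase and every barrier as measured from the separated molecules. Across the whole step the calculation has a -43.2 kcal/mol reaction energy between the separate, relaxed molecules of the two sides, in electronic energy at ωB97M-V/def2-TZVP//B3LYP-D3(BJ)/def2-SVP in the gas phase. Next we split the climb into its parts. The 16.6 kcal/mol of electronic energy to distort partner A, the 13.5 kcal/mol of electronic energy to distort partner B and the electronic interaction energy of -19.7 kcal/mol between them add up to the barrier of 10.4 kcal/mol in electronic energy above the separated molecules at B3LYP-D3(BJ)/def2-SVP in the gas phase. For the figure we carry forward, the step has a barrier that comes to 18.6 kcal/mol above the separated molecules, in electronic energy at ωB97M-V/def2-TZVP//B3LYP-D3(BJ)/def2-SVP in the gas phase. The blind forecast of 20.0 kcal/mol for the barrier in electronic energy above the separated molecules at ωB97M-V/def2-TZVP//B3LYP-D3(BJ)/def2-SVP in the gas phase was 1.4 kcal/mol too high, which counts as a hit.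

We glance at the frontier orbitals of the two partners. The gap from the HOMO of partner B to the LUMO of partner A at B3LYP-D3(BJ)/def2-SVP, 5.9 eV, is larger than the gap from the HOMO of partner A to the LUMO of partner B at B3LYP-D3(BJ)/def2-SVP, 4.6 eV.

Now the geometry of the new bonds, one at a time. For the bond between the two methylene ends, the path ends with C7-C5 measuring 1.53 Å at the product end of the path, and the calculation has C7-C5 measuring 2.03 Å at the transition state. The forecast of 2.15 Å for C7-C5 was 0.12 Å too long, which counts as a hit. The bond at the chlorine-bearing carbon runs to C6-C2 measuring 1.54 Å at the product end of the path, and here we find C6-C2 measuring 2.67 Å at the transition state. The forecast of 2.45 Å for C6-C2 was 0.22 Å too short.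

Next comes the motion across the top of the climb. The optimised structure has a single imaginary frequency of 442i cm-1. C7-C5 makes up 87% of the stretching of the two forming bonds in the imaginary mode, and C6-C2 makes up 13% of the stretching of the two forming bonds in the imaginary mode.

How far has each bond travelled, and where has the charge gone? We need one convention for both: bond orders are Wiberg bond orders in the IAO basis and charges are IAO charges, at B3LYP-D3(BJ)/def2-SVP. Charge crosses between the molecules: partner A has given up 0.10 e of charge at the transition state, and partner B has taken up 0.10 e of charge at the transition state. For the forming bonds we write down C7-C5 with a bond order of 0.49 at the transition state and C6-C2 with a bond order of 0.17. Along the chain of partner A we have C3-C4 with a bond order of 1.34, C7-C3 with a bond order of 1.43 and C4-C6 with a bond order of 1.56. Partner B contributes C5-C2 with a bond order of 1.41. In terms of progress, C7-C5 has made 48% of its change in bond order, and C6-C2 has made 17% of its change in bond order. On average the two forming bonds stand at 32% of their change in bond order. Along the path the bonds change in one stage, and along the path C6-C2 lags behind C7-C5. The blind forecast that the transition state would be early holds: this is an early transition state.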